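`CC(=O)/[CH:5]=[N+:2](/C)[O-:9].COC(=O)O[CH:6]=[CH2:1]`

Notes to self on one saddle point, checked at several levels. C5 carries an acetyl group and one hydrogen and is double-bonded to N2. N2 carries a methyl group and a formal positive charge, and it is bonded to O9, which has the formal negative charge. On the alkene, C6 carries the methoxycarbonyloxy group through an oxygen, and C1 is the methylene end. The step as drawn: `CC(=O)/[CH:5]=[N+:2](/C)[O-:9].COC(=O)O[CH:6]=[CH2:1]>>COC(=O)O[C@H:6]1[C@H:5](C(C)=O)[N:2](C)[O:9][CH2:1]1`

As drawn, from left to right, this step is a 1,3-dipolar cycloaddition of a nitrone to an alkene.

Reading the drawing: the two substituted carbons, C5 and C6, are the pair that get joined, and the methylene end C1 goes to O9. C5-C6 and O9-C1 are the two new bonds, so the product is a ring of five atoms: C6, C5, N2, O9 and C1. C5-N2 drops to a single bond and C6-C1 drops to a single bond. At the saddle point the reacting atoms form a ring of five atoms, and the shape is endo, with the acetyl carbonyl group s-trans to the C5-N2 bond.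

The saddle point and the minima on both sides were optimised at B3LYP-D3(BJ)/def2-SVP. Every other level in these notes is a single point on those geometries. Open questions for this saddle point: how far does the barrier differ from level to level, and in which direction? How high is it at each level? And what is the reaction energy at each?

One convention for these notes: unless the sentence names something else, read every energy as electronic energy at B3LYP-D3(BJ)/def2-SVP in the gas phase and every barrier as measured from the separated molecules.

Take the basis set first: with B3LYP-D3(BJ)/def2-SVP as the reference, B3LYP-D3(BJ)/def2-TZVP//B3LYP-D3(BJ)/def2-SVP gives a barrier, counted from the separated molecules, that is 5.4 kcal/mol higher, in electronic energy in the gas phase. Then the level with the other functional: with B3LYP-D3(BJ)/def2-SVP as the reference, ωB97M-V/def2-TZVP//B3LYP-D3(BJ)/def2-SVP gives a barrier, counted from the separated molecules, that is 4.1 kcal/mol higher, in electronic energy in the gas phase.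

Now the height of the barrier itself. In the calculation, keeping the structures of the saddle point and of the minima on both sides as B3LYP-D3(BJ)/def2-SVP gave them, the barrier in electronic energy above the separated molecules in the gas phase is 10.5 kcal/mol at B3LYP-D3(BJ)/def2-SVP, 15.9 kcal/mol at B3LYP-D3(BJ)/def2-TZVP and 14.6 kcal/mol at ωB97M-V/def2-TZVP.

The product side gets its own entry, in the same order of levels. The calculation has a -27.4 kcal/mol reaction energy between the separate, relaxed molecules of the two sides, in electronic energy at B3LYP-D3(BJ)/def2-SVP in the gas phase. Next comes a -20.5 kcal/mol reaction energy between the separate, relaxed molecules of the two sides, in electronic energy at B3LYP-D3(BJ)/def2-TZVP//B3LYP-D3(BJ)/def2-SVP in the gas phase. The last entry is a -33.5 kcal/mol reaction energy between the separate, relaxed molecules of the two sides, in electronic energy at ωB97M-V/def2-TZVP//B3LYP-D3(BJ)/def2-SVP in the gas phase.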